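The bonds to make and break stand in this drawing, `C1CCC([C:7](=[O:8])[SiH3:2])C1>>C1CCC([C:7][O:8][SiH3:2])C1`: Si2-O8 forms and Si2-C7 breaks, with silicon stepping from C7 across to O8, the atom next door. To anyone who makes such compounds, the starting material is an acylsilane, a ketone in which one side of the carbonyl is silicon. C7 is the carbonyl carbon, double-bonded to O8. Silicon carries three hydrogens and, besides those, just its bond to C7. The other group on C7 is a cyclopentyl group, joined through a ring carbon that bears no label. That ring is saturated, has five carbons, and carries no further substituent. The product is a carbene: Si2 now sits on O8, C7-O8 drops to a single bond, and C7 keeps two bonds, one to O8 and one to the ring carbon.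

We have computed 48 reactions of this reaction's class ourselves and counted them into a card (the numbers of one class's reactions, counted together); as drawn, each of them is a 1,2-shift of silicon from carbon to oxygen in an acylsilane; without exception they start from an acylsilane with three hydrogens or three methyl groups on silicon, or an acetylsilane with two hydrogens and a carbon group on silicon. At ωB97M-V/def2-TZVP//B3LYP-D3(BJ)/def2-SVP in the gas phase, all energies are electronic; a barrier counts from the minimum at the reactant end of the path. 29.3 kcal/mol is the card's median barrier, and 27.7 kcal/mol to 30.5 kcal/mol holds eight of ten of its barriers. Estimating each member by the median of all the others gives a mean absolute error of 0.9 kcal/mol, and 85% of the members come out within two kcal/mol. Without this reaction in the count the card's median, its estimate, is 29.3 kcal/mol. The barrier that the calculation finds for this reaction is 29.7 kcal/mol. Against the card's middle eight tenths this barrier lies inside the span. At 0.4 kcal/mol too low, the estimate's miss is smaller than the card's mean error of 0.9 kcal/mol. At the saddle point, Si2-O8 measures 1.81 Å to 1.89 Å in eight of ten of the card's reactions, 1.84 Å by the card's estimate and 1.81 Å in the calculation; Si2-C7 measures 2.04 Å to 2.09 Å in eight of ten of the card's reactions, 2.06 Å by the card's estimate and 2.07 Å in the calculation.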